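`[Pd+:3]<-1<-2([c:6]3c(ccnc3C[S@@+]([O-])c3[nH]c4c(C)sc(C)c4n3)OC(C)C)(<-[P:5](CC[P:1]1(C(C)C)C(C)C)(C(C)C)C(C)C)<-[CH2:2]=[CH:4]2C(OC)=O`

How high is the barrier when the aryl carbon C6 on palladium adds to the alkene held by the same metal? The step is drawn as `[Pd+:3]<-1<-2([c:6]3c(ccnc3C[S@@+]([O-])c3[nH]c4c(C)sc(C)c4n3)OC(C)C)(<-[P:5](CC[P:1]1(C(C)C)C(C)C)(C(C)C)C(C)C)<-[CH2:2]=[CH:4]2C(OC)=O>>[Pd+:3]1<-2(<-[c:6]3([CH2:2][C@@H:4]1C(OC)=O)c(nccc3OC(C)C)C[S@+](c1[nH]c3c(C)sc(C)c3n1)[O-])<-[P:5](C(C)C)(CC[P:1]2(C(C)C)C(C)C)C(C)C`. The step is an insertion of an alkene into a bond between cationic palladium and an aryl carbon. On Pd3 sit the pyridine carbon C6 and the alkene carbons C2 and C4, of which C2 is an unsubstituted methylene end and C4 carries a methyl ester. At the start Pd3 bears bis(diisopropylphosphino)ethane. Its phosphorus atoms are P1 and P5, each carrying isopropyl groups. The complex is a cation with one charge, computed without a counterion. The source of energies and coordinates is OrbMol v2 (a neural network potential). The pyridine ring holds an isopropoxy group on one carbon beside C6 and a methylene on the other, and that methylene leads to a sulfoxide whose sulfur is bonded to an imidazole fused with a thiophene carrying methyl groups. On Pd3, C6 lies opposite P1 at the start and C4 opposite P5 at the end; rearranged forms were left out. In the drawing C6-C2 forms while Pd3-C2 breaks and Pd3-C6 loosens.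

The forecaster saw the structures, the type of step, the method and a remark on the start, but no number. The forecaster saw little turning penalty left on the way to the saddle point, and judged that the cationic metal made the acrylate strongly electrophilic, with the ester steering C6 to the unsubstituted end C2 and leaving the metal on C4. Isopropyl groups crowding the site and substituents on both flanks of C6 forced the ring to stand roughly perpendicular to the coordination plane, an orientation it counted as helpful, and moving the aryl away from the metal relieved strain. Against this, it reasoned that the strongly donating chelate and the loss of the alkene's hold on palladium pushed the barrier up somewhat, yet it judged that the balance still favoured a fairly low value. Trading a carbon-carbon π bond for a σ bond made the step clearly exothermic, but the forecaster allowed only a moderate gain, as the gas-phase product was an unsaturated cation held by a side-on contact from C6 and its crowded arrangement cost something. It pictured a mid-to-early saddle point for a polar migration, with the new bond slightly stretched by the groups flanking C6 and the bond from palladium to C6 only modestly lengthened, as C6 stayed bridged to the metal.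

The alkene starts in the plane of the other ligands, so no turn from an upright form is in the barrier. The geometry comes first, at the forming bond. Before the step C6-C2 is 2.61 Å, at the saddle point 2.02 Å, after the step 1.53 Å. The guess of 2.04 Å for C6-C2 at the transition state was 0.02 Å too long. Pd3-C6 passes from 2.08 Å before the step to 2.15 Å in the transition structure. The forecast of 2.13 Å for Pd3-C6 in the transition structure was 0.02 Å too short. Before the step Pd3-C2 is 2.37 Å, at the transition state 2.40 Å, after the step 2.71 Å. At the end C6 still fills a site on Pd3, and the drawing gives this looser hold as an arrow. Pd3-P1 goes from 2.37 Å before the step to 2.30 Å at the saddle and to 2.25 Å after the step. Before the step C4-C2 is 1.36 Å, at the saddle point 1.43 Å, after the step 1.53 Å. OrbMol v2 was fitted to ωB97M-V/def2-TZVPD; a small network taught at this level on similar steps corrected the electronic energies. Pd3-C4 moves from 2.16 Å in the transition state to 2.10 Å after the step. Counting starts at the first minimum, in gas-phase electronic energy, save where noted. The step takes a climb of 6.3 kcal/mol in electronic energy to the saddle point. The path was followed from one initial conformer. For the barrier in electronic energy the guess was 15.0 kcal/mol, 8.7 kcal/mol too high. The step also requires a free energy barrier of 6.2 kcal/mol at 298 K and one atmosphere (low modes treated after Grimme). The thermal terms were taken from the potential without the correction. Counted from the start, the final form is 14.4 kcal/mol lower in electronic energy. On the end minus the start in electronic energy the forecaster gave -14.0 kcal/mol, which is 0.4 kcal/mol too high. In free energy at 298 K the end lies at -13.9 kcal/mol against the start. The final form then faces a barrier of 20.7 kcal/mol in electronic energy for the way back. The earlier and later steps of the cycle were not calculated.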